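Student: How does this open chain turn into a ring, and what happens along the path?

Tutor: Let us start at the reactant end of the path, with `C[C:2]#[N+:3][CH-:8][C:9](Cl)=[CH2:5]`. Read the chain atom by atom. C2 carries a methyl group and is joined to N3 by a triple bond, and N3 bears a formal positive charge. N3 is bonded to C8, which carries one hydrogen atom and a formal negative charge. C8 is bonded to C9, C9 holds the chlorine atom, and C9 is double-bonded to the methylene end, C5. So the chain runs C2, N3, C8, C9, C5, and its two outer atoms are C2 and C5.

Now turn to the other side of the reaction, `C[C:2]1=[N:3][CH:8]=[C:9](Cl)[CH2:5]1`. This product is a five-membered ring with one nitrogen atom in it, and both formal charges are gone. The methyl group is still on C2 and the chlorine atom is still on C9. N3 lies in the ring between C2 and C8. Set the two drawings side by side and the changes can be read off. One bond forms, C2-C5. C9-C5 drops to a single bond, C8-C9 rises to a double bond, and C2-N3 is drawn triple on the left and double on the right. The step drawn here, read from left to right, is a 1,5-electrocyclisation of a C-vinyl nitrile ylide.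

In what comes next, energies are given in electronic energy at B3LYP-D3(BJ)/def2-SVP in the gas phase, unless something else is named, and a barrier is counted from the minimum at the reactant end of the path. Likewise, by bond order is meant the Wiberg bond order in the IAO basis.

The bond to watch is C2-C5. 26% into the stretch of the path in which the bonds change, the electronic energy at B3LYP-D3(BJ)/def2-SVP in the gas phase stands at 13.0 kcal/mol above the minimum at the reactant end of the path; C2-C5 is 2.49 Å long (bond order 0.27).

Where does the transition state lie? The transition state comes at 30% of the stretch of the path in which the bonds change.

How high does it stand? The calculation gives a 13.2 kcal/mol barrier in electronic energy above the minimum at the reactant end of the path at B3LYP-D3(BJ)/def2-SVP in the gas phase. Beside that value stands a 10.5 kcal/mol barrier in electronic energy above the minimum at the reactant end of the path at ωB97M-V/def2-TZVP//B3LYP-D3(BJ)/def2-SVP in the gas phase.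

How far has the bond change come at the transition state? Judged by how far the bond change has come at the transition state, 25% (under 40% early, over 60% late), the transition state is early; the per cent of the stretch says where it lies on the way, which is another measure. The path runs in one stage.

Where does C2-C5 pass the middle of its change? C2-C5 reaches half of its change at 50% of the stretch of the path in which the bonds change.

Look again at C2 and C5. 50% into the stretch of the path in which the bonds change, the electronic energy at B3LYP-D3(BJ)/def2-SVP in the gas phase stands at 8.9 kcal/mol above the minimum at the reactant end of the path; C2-C5 is 2.20 Å long (bond order 0.55). The point at 50% of that stretch is not the path's end: its energy stands 49.6 kcal/mol above the minimum at the product end of the path. The step as a whole has a -40.7 kcal/mol reaction energy in electronic energy between the minima at the two ends of the path at B3LYP-D3(BJ)/def2-SVP in the gas phase. On the same geometries the more reliable ωB97M-V/def2-TZVP gives this step a reaction energy of -49.6 kcal/mol.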